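How far along its path does the saddle point of this step lie, how does that go with the reaction energy, and where does this step stand among its like? At the reactant end of the path, before any bond has started to change, the molecule is `CC(C)(C)/[CH:3]=[CH:9]/[CH2:5][B:1]1OCCO1`, and the other end of the path is `CC(C)(C)[C@H:3]([CH:9]=[CH2:5])[B:1]1OCCO1`. The step drawn here, read from left to right, is a 1,3-borotropic shift of an allylboron compound.

Read the reactant along its chain. B1 stands in a dioxaborolane ring and is bonded to two ring oxygen atoms and to C5. C5 is a methylene carbon carrying two hydrogen atoms, and it links B1 to C9. C9 carries one hydrogen atom and is joined by the double bond to C3. C3 carries one hydrogen atom and the tert-butyl group, whose quaternary carbon is bonded directly to it. B1 and C3 are unbonded in this structure, with C5 and C9 between them. The dioxaborolane ring has five members: one boron, two oxygen and two carbon atoms. Its bonds stay as they are, and so do those of the tert-butyl group.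

Four bonds change in this step. B1-C3 forms as a new bond. B1-C5 breaks. C5-C9 rises to a double bond. C9-C3 drops to a single bond. One bond is thus made and one lost, and the double bond moves from one position in the three-carbon unit to the other.

In the product, B1 is bonded to C3 in place of C5, and it keeps its two ring oxygen atoms, so boron has three bonds at both ends of the path. C3 now carries four different groups: a hydrogen atom, the tert-butyl group, the boron ring and C9. The product is drawn with one configuration at this stereocentre. C9 keeps its one hydrogen atom, and C5, with its two hydrogen atoms, has become the terminal methylene end of a vinyl group. The boron atom therefore stands on the carbon that bears the tert-butyl group. Reactant and product are isomers, and every hydrogen atom stays on the carbon that carried it at the reactant end.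

A bond's progress is the share made of its change in Wiberg bond order from end to end of the path; the energies, electronic, in the gas phase, at B3LYP-D3(BJ)/def2-SVP, count from the minimum at the reactant end of the path. This step's barrier is 41.3 kcal/mol and its reaction energy +2.4 kcal/mol. The saddle point in numbers: B1-C3 1.81 Å (bond order 0.53) and B1-C5 1.88 Å (bond order 0.49). There the two forming and breaking bonds have come 53% of their way on the mean; in its class, 135 steps computed alike, the median is 54% and eight of ten lie between 49% and 59%: this step lies inside that span. Halved at the median of their reaction energies, +4.5 kcal/mol, these steps show a median of 52% at the saddle points of the less uphill half and of 54% in the other half: 2 points apart, the less uphill half the less far along, but step by step the tie is weak (a correlation of +0.49 between reaction energy and progress; under +0.50): in this class the two halves do not part clearly; this step is of the less uphill half. Its class beside two others computed alike, in the order of their median reaction energies; each gives that median and the median of how far the bonds have come at the saddle points: 342 steps of the kind an intramolecular Diels-Alder reaction: -36.4 kcal/mol, 35%; 56 steps of the kind a 1,3-dipolar cycloaddition of a nitrile sulfide to a carbonyl group: -23.5 kcal/mol, 32%; this step's own class, 135 steps: +4.5 kcal/mol, 54%. Within 5 points of the median of this step's class: there lie eight of ten or more of its steps, and so much a next step of the class has to allow for. At the more reliable ωB97M-V/def2-TZVP the median reaction energy for the 1,3-dipolar cycloaddition of a nitrile sulfide to a carbonyl group would be about -36 kcal/mol in place of -23.5 kcal/mol.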